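We stand at the reactant end of the path, with the open chain on the left of the board and the ring on the right: `COC(=O)[C:2](/[CH:9]=[CH:5]/OC)=[N+:1]=[N-:4]>>COC(=O)[C:2]1=[CH:9][C@@H:5](OC)[N:4]=[N:1]1`. As drawn, from left to right, this step is a 1,5-electrocyclisation of a vinyldiazo compound to a 3H-pyrazole.

Let us read the left side slowly. N4 is the outer nitrogen of the diazo group and N1 the inner one, with a formal minus charge drawn on N4 and a formal plus charge on N1. N1 is attached to C2. C2 carries the methyl ester group and is also joined to C9. C9 holds one hydrogen and is doubly bonded to C5, which holds one hydrogen and the methoxy group. The chain therefore runs N4, N1, C2, C9, C5, and we keep our eyes on its two ends.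

Now the right side. The drawing shows a five-membered ring with both nitrogens in it and no formal charges. C5-N4 forms. C9-C2 rises to a double bond, and C5-C9 and N1-C2 each drop to a single bond. N1-N4 is drawn as a double bond on both sides. C5 is a stereocentre in the drawn ring, bearing its hydrogen, the methoxy group, C9 and N4.

Two conventions go on the board. The level is B3LYP-D3(BJ)/def2-SVP in the gas phase and the energies are given in electronic energy, unless something else is named; a barrier is counted from the minimum at the reactant end of the path. By bond order is meant the Wiberg bond order in the IAO basis, by charge the IAO charge.

We walk along the path and watch the one new bond. Take C5 and N4 at the next point we mark: at 26% of the stretch of the path in which the bonds change the electronic energy at B3LYP-D3(BJ)/def2-SVP in the gas phase is 27.2 kcal/mol above the minimum at the reactant end of the path, with C5-N4 at 2.35 Å (bond order 0.23).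

Where does the transition state lie? The transition state comes at 44% of the stretch of the path in which the bonds change.

And how does that position read by the bonds themselves? Judged by how far the bond changes have come, the transition state is central.

How high is the saddle point? The calculation gives a barrier in electronic energy above the minimum at the reactant end of the path at B3LYP-D3(BJ)/def2-SVP in the gas phase that comes to 29.3 kcal/mol. Right beside it stands a barrier in electronic energy above the minimum at the reactant end of the path at ωB97M-V/def2-TZVP//B3LYP-D3(BJ)/def2-SVP in the gas phase that comes to 29.1 kcal/mol.

In how many stages do the bonds change? Along the path the bonds change in one stage.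

Where on the path does C5-N4 pass the middle of its change? C5-N4 reaches half of its change at 50% of the stretch of the path in which the bonds change.

Back to C5 and N4 at the next point on the board: at 74% of the stretch of the path in which the bonds change the electronic energy at B3LYP-D3(BJ)/def2-SVP in the gas phase is 23.6 kcal/mol above the minimum at the reactant end of the path, with C5-N4 at 1.80 Å (bond order 0.74).

The point at 74% of that stretch is not the path's end: its energy stands 14.9 kcal/mol above the minimum at the product end of the path. The step comes with an 8.7 kcal/mol reaction energy in electronic energy between the minima at the two ends of the path at B3LYP-D3(BJ)/def2-SVP in the gas phase. On the same geometries the more reliable ωB97M-V/def2-TZVP gives this step a reaction energy of -0.9 kcal/mol.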